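Before the forecaster lay the structures, the bonds that change, and the level and medium of the calculation. No number of the calculation lay before it, neither a length nor an energy. The step as drawn is `CCO[C:5]1=[CH:1][C@H:3]2[CH2:8][CH2:2][C@@H:6]1[C:9](C#N)=[C:4]2C#N>>CCO[c:5]1[cH:1][cH:3][c:4](C#N)[c:9](C#N)[cH:6]1.[CH2:8]=[CH2:2]`.

As drawn, from left to right, this step is a retro-Diels-Alder loss of an alkene from a bicyclooctadiene to an arene.

What do the structures show? One six-membered ring of the reactant runs through C1, C3, C4, C9, C6 and C5. A two-carbon bridge of C8 and C2 spans C3 and C6. Cyano groups stand on C4 and C9, and the ethoxy group stands on C5. C3-C8 and C6-C2 break, the bridge leaves as ethylene, and the six ring carbons remain as the arene.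

How high should the barrier be? The forecaster reasoned that the ethoxy group and the two cyano groups would polarise the emerging ring. It argued that this should lower the barrier somewhat compared with a bridged diene carrying no such groups. Two carbon-carbon single bonds would have to break all the same, and the forecaster judged that this should cost real energy even in one transition state. The forecaster concluded that the barrier would sit where these two effects balance.

Where should the transition state lie along the path? The forecaster argued that a large driving force should keep the transition state from being late. It reasoned that the two bonds would have to lengthen appreciably before the new ring could bring any stabilisation. The forecaster concluded that the transition state should be central.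

How long should the breaking bonds be at that point? The forecaster pictured both as stretched well beyond a single bond and short of full separation. C6 stands between C5 with its ethoxy group and C9 with its cyano group. The forecaster reasoned that the ethoxy group could stabilise positive character developing on C6, which is probably mistaken, since the oxygen lone pair would be conjugated with a positive charge on C3 and not with one on C6. The forecaster expected C6-C2 to be the longer of the two at the transition state.

Now to the calculation, and to the height of the climb. The level is ωB97M-V/def2-TZVP//B3LYP-D3(BJ)/def2-SVP in the gas phase and the energies are given in electronic energy, unless something else is named; a barrier is counted from the minimum at the reactant end of the path. The calculation gives a 37.6 kcal/mol barrier in electronic energy above the minimum at the reactant end of the path at ωB97M-V/def2-TZVP//B3LYP-D3(BJ)/def2-SVP in the gas phase. The blind forecast of 28.0 kcal/mol for the barrier in electronic energy above the minimum at the reactant end of the path at ωB97M-V/def2-TZVP//B3LYP-D3(BJ)/def2-SVP in the gas phase lies 9.6 kcal/mol under the calculated value.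

What happens to the two breaking bonds? The path opens with C3-C8 at 1.57 Å at the reactant end of the path and C6-C2 at 1.57 Å. The optimised structure at the top of the climb has C3-C8 at 2.14 Å at the transition state. The forecast of 2.15 Å for C3-C8 is 0.01 Å longer than the calculated value and counts as a hit. Its partner comes out as C6-C2 at 2.08 Å. The forecast of 2.25 Å for C6-C2 is 0.17 Å longer than the calculated value. C3-C8 at the transition state, 2.14 Å, is longer than C6-C2, 2.08 Å. The forecast that C6-C2 would be the longer of the two does not hold.

What motion carries the molecule across the top? The computed structure has a single imaginary frequency of 540i cm-1. Of the stretching of the two breaking bonds in the imaginary mode, C3-C8 makes up 47%. Of the stretching of the two breaking bonds in the imaginary mode, C6-C2 makes up 53%.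

How does the bonding look at that point? By bond order is meant the Wiberg bond order in the IAO basis, by charge the IAO charge, at B3LYP-D3(BJ)/def2-SVP. The ring bonds drawn single in the reactant include a bond order of 1.22 for C3-C1 at the transition state, a bond order of 1.18 for C3-C4 and a bond order of 1.15 for C5-C6. The remaining one has a bond order of 1.18 for C6-C9. The two ring bonds drawn double have a bond order of 1.54 for C1-C5 and a bond order of 1.46 for C9-C4. Between the two departing carbons stands a bond order of 1.43 for C2-C8.

That leaves the position of the transition state on the path. The bond order of C3-C8 at the transition state, 0.44, and that of C6-C2, 0.48, are about the same. Along the path the bonds change in one stage. C3-C8 has made 54% of its change in bond order at the transition state, and C6-C2 has made 50% of its change in bond order. The two breaking bonds have made 52% of their change in bond order on average. The blind forecast that the transition state would be central holds: the transition state is central.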